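`C/[N:3]=[N+:4](\C)[N-:9]c1ccccc1.FC(F)(F)[C:8]#[CH:2]>>C[N:3]1[N:4](C)[N:9](c2ccccc2)[C:8](C(F)(F)F)=[CH:2]1`

`CN(C)C(=O)[N-:9]/[N+:4](C)=[N:3]/C.FC(F)(F)[C:8]#[CH:2]>>CN(C)C(=O)[N:9]1[N:4](C)[N:3](C)[CH:2]=[C:8]1C(F)(F)F`

The two reactions shown share their class: either one, taken from left to right as drawn, is a 1,3-dipolar cycloaddition of an azimine to an alkyne.

The single change between the two reactions is the group on N9: a phenyl ring in the phenyl member, a dimethylcarbamoyl group in the dimethylcarbamoyl member. On the left-hand side of each reaction stand two molecules. One is the azimine, an open chain of three nitrogen atoms in which N3 carries a methyl group and a double bond to N4, N4 carries a methyl group and a formal positive charge, and N9 carries a formal negative charge. The other is the alkyne, identical in both members, with the triple bond C2-C8, a hydrogen on C2 and a trifluoromethyl group on C8. On the right-hand side of each reaction stands one uncharged molecule, a five-membered ring of N3, N4, N9, C8 and C2. This ring has two bonds that the left-hand side lacks: N3-C2 and N9-C8. No bond between two atoms is gone, but N3-N4 drops to a single bond, and C2-C8, triple on the left-hand side, is a double bond on the right-hand side; the formal charges on N4 and N9 are gone. The changed group is attached directly to N9, one of the atoms whose bonds change, on both sides: through a ring carbon in the phenyl member and through the carbonyl carbon in the dimethylcarbamoyl member. On the left-hand side it stands at the end of the nitrogen chain; on the right-hand side it stands on the ring nitrogen joined to C8.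

For both members the reaction energy is taken between the separate, relaxed molecules of the two sides, right-hand side less left-hand side; a difference of 1.0 kcal/mol or less is too close to call; above that, the lower reaction energy is the more negative or less positive one; at neither level is a structure relaxed again: reactants and products stand as optimised at B3LYP-D3(BJ)/def2-SVP; the four reaction energies are electronic energies, computed for the gas phase. At B3LYP-D3(BJ)/def2-SVP the reaction energy of the phenyl member is -70.8 kcal/mol and that of the dimethylcarbamoyl member -61.8 kcal/mol: the phenyl member is lower in reaction energy by 9.0 kcal/mol. The reaction energies at B3LYP-D3(BJ)/def2-TZVP are -59.8 kcal/mol (the phenyl member) and -51.4 kcal/mol (the dimethylcarbamoyl member), so that the phenyl member lies 8.4 kcal/mol lower. The difference, the dimethylcarbamoyl member's reaction energy less the phenyl member's, is what a formal exchange would cost or give: the dimethylcarbamoyl member's reaction forwards together with the phenyl member's backwards. As the level changes, the phenyl member's reaction energy shifts by +11.0 kcal/mol, the dimethylcarbamoyl member's by +10.4 kcal/mol; that takes the difference from +9.0 kcal/mol to +8.4 kcal/mol: a change of 0.6 kcal/mol. For this class the count runs over 570 pairs, which draw on 377 reactions: this change of level shifts a reaction energy by 9.5 kcal/mol and the difference within a pair by 1.1 kcal/mol, median sizes; in eight pairs out of ten the difference changes by at most 1.8 kcal/mol; of 447 pairs with a lower member at B3LYP-D3(BJ)/def2-SVP, that member is still the lower at B3LYP-D3(BJ)/def2-TZVP in 411, the other one in none, and the call is too close in 36; that count includes this pair. If the pair is a new one of this class, no correction is applied: the difference at B3LYP-D3(BJ)/def2-SVP is taken over at B3LYP-D3(BJ)/def2-TZVP, and eight times out of ten that misses by 1.8 kcal/mol or less; the lower member stays the lower in 411 of 447 pairs that can be ranked; one reaction energy alone shifts by 9.5 kcal/mol in the median, at least double the 1.1 kcal/mol of a difference; whether either level is right in itself, these counts do not say. This pair: a change of 0.6 kcal/mol in the difference, within the 1.8 kcal/mol that covers eight pairs in ten; at B3LYP-D3(BJ)/def2-SVP as at B3LYP-D3(BJ)/def2-TZVP, the lower reaction energy belongs to the phenyl member.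

How often such an estimate holds was counted on some computed cases of the class; for further cases it may hold less often.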